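Question: in the step `C[C:3](=O)[N:1](C)C[C:6](N)=[O:8]>>C[C:3](=O)[O:8][C:6]1(N)C[N:1]1C`, which bonds change, what stands at the reacting atoms, and what barrier does the calculation give?

N1-C6 and C3-O8 have to be made and N1-C3 has to be broken, while C6-O8 drops to a single bond. The steps of its class are taken from two public data sets and computed anew: those in which the same pattern of bonds between the same elements forms, breaks and changes in order.

The reactant `C[C:3](=O)[N:1](C)C[C:6](N)=[O:8]` is an open chain with an amide group at each end. At one end stands an acetyl group: C3 carries a methyl group and a doubly bonded oxygen, and its third bond goes to N1. N1 is an amide nitrogen with three carbon neighbours, namely C3, a methyl group and a methylene carbon. That methylene carbon joins N1 to C6, the carbonyl carbon of a primary amide. C6 bears O8 as its doubly bonded oxygen and an amino group with two hydrogens. N1 and C6 stand on either side of the one methylene carbon, so a bond between them closes a ring of three atoms. C3 and O8 belong to the two different amide groups, and the bond between them hands the acetyl group from nitrogen to oxygen. No bond to hydrogen is among those that change.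

At the saddle point the reacting atoms N1, C3, O8 and C6 form a ring of four atoms.

The product `C[C:3](=O)[O:8][C:6]1(N)C[N:1]1C` holds a new aziridine ring of N1, the methylene carbon and C6, with N1 keeping its methyl group. C6 now bears the amino group and O8, and O8 is the single-bonded oxygen of an acetate ester on that ring carbon.

Barriers from the minimum at the reactant end of the path, in electronic energy, in the gas phase, on geometries optimised at B3LYP-D3(BJ)/def2-SVP. 68.5 kcal/mol at M06-2X/def2-TZVP, 68.5 kcal/mol at ωB97M-V/def2-TZVP: this step's barrier moves by 0.0 kcal/mol between the two. In its class, 96 steps computed alike, the same change comes to -0.6 kcal/mol in the median and to between -2.4 kcal/mol and +0.5 kcal/mol in eight of ten: this step lies inside that span. The barrier at M06-2X/def2-TZVP with the class's median added came within 1.8 kcal/mol of the barrier at ωB97M-V/def2-TZVP in eight of ten or more of these steps: allow for as much on a next step of the class. For this step the sum is 67.9 kcal/mol and the barrier at ωB97M-V/def2-TZVP 68.5 kcal/mol: 0.6 kcal/mol apart, within the allowance; with nothing added the two barriers lie 0.0 kcal/mol apart; this step is one of the 96 steps counted.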